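Which bonds change in the step `O=[C:7]=[CH:5]F.Clc1ccccc1[CH:1]=[O:2]>>O=[C:7]1[C@H:5](F)[C@H:1](c2ccccc2Cl)[O:2]1`, and what does the calculation say of it and of a further step of its class?

As drawn, from left to right, this step is a [2+2] cycloaddition of a ketene with a carbonyl compound to a beta-lactone.

C5-C1 and C7-O2 are the bonds to be made, and both are new on the product side. C5-C7 drops to a single bond and C1-O2 drops to a single bond; neither pair of atoms separates. On the left stand two molecules. The ketene `O=[C:7]=[CH:5]F` is fluoroketene: its central carbon C7 is double-bonded to C5 and to an oxygen that carries no label, and C5 bears one hydrogen and the fluorine. The aldehyde `[O:2]=[CH:1]c1ccccc1Cl` is ortho-chlorobenzaldehyde: C1 bears one hydrogen, is double-bonded to O2, and is attached to a benzene ring whose neighbouring ring carbon carries the chlorine. On the right stands one molecule, the beta-lactone `O=[C:7]1[O:2][C@@H:1](c2ccccc2Cl)[C@H:5]1F`. It contains a four-membered ring. In that ring C7 is the carbonyl carbon of the lactone, bound to O2 and C5. C5 and C1 are now stereocentres, each with its configuration drawn, C5 with the fluorine and C1 with the chlorophenyl group.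

Reaction energies are differences between the separate, relaxed molecules of the two sides; the geometries come from B3LYP-D3(BJ)/def2-SVP and stay the same at both levels; the comparison is of electronic energies in the gas phase. This step's reaction energy is -42.2 kcal/mol at B3LYP-D3(BJ)/def2-SVP and -36.3 kcal/mol at B3LYP-D3(BJ)/def2-TZVP: a shift of +5.9 kcal/mol. Among the 383 steps counted for this class, the same change of level shifts the reaction energy by +6.3 kcal/mol in the median, by +5.4 kcal/mol to +7.4 kcal/mol in eight of ten; this step is among those counted and lies inside that span. For a further step in this class, the reaction energy at B3LYP-D3(BJ)/def2-TZVP is estimated as the one at B3LYP-D3(BJ)/def2-SVP plus 6.3 kcal/mol, give or take 1.1 kcal/mol (how far that span reaches from its median); the margin is on the shift between the two levels alone, not on how accurate either level is. For this step the rule yields -42.2 kcal/mol plus 6.3 kcal/mol, that is -35.9 kcal/mol, against -36.3 kcal/mol at B3LYP-D3(BJ)/def2-TZVP; the difference, 0.4 kcal/mol, is inside the margin. This step's reaction energy is better taken from ωB97M-V/def2-TZVP, which on the same geometries gives -44.2 kcal/mol.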